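Start with what hangs on the ring in `O=[c:9]1[o:3][n:4][c:1](-[c:5]2cccc(-c3ccc(Br)cc3)c2)[o:8]1>>O=[C:9]=[O:3].Brc1ccc(-c2ccc[c:5]([N:4]=[C:1]=[O:8])c2)cc1`: C1 carries an aryl group through C5, and C9 carries a doubly bonded oxygen that has no label. The step drawn here, read from left to right, is a loss of carbon dioxide from a dioxazolone to an isocyanate (the Lossen type).

The ring of the reactant has five members, two carbons and three heteroatoms; going round it, the order is C9, O3, N4, C1, O8 and back to C9. N4 is double-bonded to C1, single-bonded to O3, and has no substituent of its own. C9 stands between the two ring oxygens, O3 and O8, and C1 stands between N4 and O8. Nothing is charged as drawn. C5 is a carbon of a benzene ring, and both of its neighbours in that ring carry hydrogen. The position meta to C5 holds a second benzene ring, with bromine para to the link between the two rings. Of all this outer part, C5 is the one atom that appears in the changing bonds.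

Now the bonds. C5-C1 breaks, and C5-N4 forms in the same step, so the aryl group passes from carbon to nitrogen. N4-O3 breaks and C9-O8 breaks, so the ring is cut in two places and falls into two fragments. C1-O8 rises to a double bond, and O3-C9 rises to a double bond. What is new: N4 bears the aryl group, C1 bears double bonds to N4 and O8, and C9 departs with O3 and its unlabelled oxygen, each doubly bonded to it.

On geometries from B3LYP-D3(BJ)/def2-SVP throughout: electronic energies in the gas phase, with barriers from the reactant at its lowest located minimum. The barrier of this step: 42.6 kcal/mol at B3LYP/def2-SVP; 42.2 kcal/mol at B3LYP-D3(BJ)/def2-SVP; the move, -0.4 kcal/mol. Among the 132 steps of its class computed alike the median move is -0.3 kcal/mol; between -0.5 kcal/mol and -0.1 kcal/mol lie eight of ten: this step lies inside that span. Add the class's median to a barrier at B3LYP/def2-SVP: in eight of ten or more of these steps the sum lay within 0.2 kcal/mol of the barrier at B3LYP-D3(BJ)/def2-SVP; on a next step of the class allow for as much. On this step itself 42.6 kcal/mol with the median added gives 42.3 kcal/mol, 0.1 kcal/mol from the 42.2 kcal/mol at B3LYP-D3(BJ)/def2-SVP: within that allowance.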